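The bonds to make and break in `c1cncc([C:1]2([N+:9](=[O:8])[O-:3])CCC[CH2:7]2)c1>>[O:8]=[N:9][OH:3].c1cncc([C:1]2=[CH:7]CCC2)c1` are H7-O3, which forms, and H7-C7 and C1-N9, which break. As drawn, from left to right, this step is a five-centre loss of nitrous acid from a nitroalkane.

C1 carries both the pyridine ring and the nitro group, whose nitrogen is N9 and whose oxygens are O3 and O8. C7, the ring neighbour of C1, is a methylene carbon holding H7. H7 therefore has to travel from C7 onto O3, an oxygen of the very group that leaves C1. C7-C1 rises to a double bond. The carbon ring has five members on both sides of the arrow.

Two things are open from the drawing. Does the nitro group leave while the hydrogen is still on its way, or do these changes keep pace? And what does the whole move cost?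

Take the geometry of the crossing point. The optimised structure has 1.31 Å for H7-O3 and 1.32 Å for H7-C7 and 2.38 Å for C1-N9 at the transition state. The starting nitro compound, for comparison, has C1-N9 measuring 1.57 Å at the reactant end of the path and H7-C7 measuring 1.10 Å.

How far has each bond come? By bond order is meant the Wiberg bond order in the IAO basis, by charge the IAO charge, at B3LYP-D3(BJ)/def2-SVP. C1-N9 has covered 81% of the way to its product bond order at the transition state. Of the two bonds at H7, H7-C7 has covered 54% of the way to its product bond order, and H7-O3 has covered 49% of the way to its product bond order. The bond order of H7-C7 at the transition state, 0.45, is larger than that of C1-N9, 0.15. The two nitrogen-oxygen bonds take part as well, with a bond order of 1.32 for N9-O3 at the transition state and a bond order of 1.69 for O8-N9.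

What sequence does that give? Along the path H7-C7 lags behind C1-N9, and along the path H7-O3 lags behind C1-N9. Along the path H7-C7 and H7-O3 change together. Along the path the bonds change in one stage. On average the three forming and breaking bonds stand at 61% of their change in bond order at the transition state, and the transition state is late.

What is moving at the top of the path? This structure has a single imaginary frequency of 1265i cm-1, and of the stretching of the three forming and breaking bonds in the imaginary mode, C1-N9 makes up 0%. For the other two bonds, of the stretching of the three forming and breaking bonds in the imaginary mode, H7-O3 makes up 50%, and of the stretching of the three forming and breaking bonds in the imaginary mode, H7-C7 makes up 50%.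

And the charge on the nitrogen that departs? The calculation has 0.54 e on N9 at the reactant end of the path and 0.25 e on N9 at the transition state. The travelling hydrogen carries 0.15 e on H7 at the reactant end of the path and 0.27 e on H7 at the transition state.

Now the cost. The setting, unless another is named: electronic energy, ωB97M-V/def2-TZVP//B3LYP-D3(BJ)/def2-SVP, the gas phase, with a barrier measured from the reactant at its lowest located minimum. For this step the calculation gives a barrier that comes to 41.1 kcal/mol above the reactant at its lowest located minimum, in electronic energy at ωB97M-V/def2-TZVP//B3LYP-D3(BJ)/def2-SVP in the gas phase. Where does the step end? The two products stand at a reaction energy of 16.3 kcal/mol between the separate, relaxed molecules of the two sides, in electronic energy at ωB97M-V/def2-TZVP//B3LYP-D3(BJ)/def2-SVP in the gas phase.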